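Two bonds must form and one must break in the step `[CH:4]#[CH:2].COC(=O)c1ccc([S:8][OH:7])cc1>>COC(=O)c1ccc([S@:8]([CH:2]=[CH2:4])=[O:7])cc1`: C2-S8 and C4-H7 form, and O7-H7 breaks. As drawn, from left to right, this step is a syn addition of a sulfenic acid to an alkyne over five centres, giving the vinyl sulfoxide. H7 leaves O7 and ends on C4, while S8 binds C2. In the product S8 carries O7, C2 and the benzene ring with its ester group, and C4 is the methylene end of the new vinyl group. How high is the barrier of this step? In which kind of energy is that height given, and from which starting point is it counted? Where does the step lead?

To begin with one convention, energies are given in electronic energy at ωB97M-V/def2-TZVP//B3LYP-D3(BJ)/def2-SVP in the gas phase and a barrier is counted from the separated molecules, unless something else is named. On that footing the calculation finds a barrier that comes to 13.9 kcal/mol in electronic energy above the separated molecules at ωB97M-V/def2-TZVP//B3LYP-D3(BJ)/def2-SVP in the gas phase. That number is the bare electronic energy of the saddle point, and the same saddle point carries other numbers once vibrations enter the count. Zero-point energy comes next, and the step then shows a barrier that comes to 12.5 kcal/mol in electronic energy with zero-point energy above the separated molecules at ωB97M-V/def2-TZVP//B3LYP-D3(BJ)/def2-SVP in the gas phase. Enthalpy is the following kind, with a barrier that comes to 11.5 kcal/mol in enthalpy above the separated molecules at ωB97M-V/def2-TZVP//B3LYP-D3(BJ)/def2-SVP in the gas phase. The enthalpy of activation is the enthalpy of the transition state minus the enthalpy of the starting point, each being the electronic energy plus the zero-point, thermal and pressure-volume terms. Free energy is the next kind, and in its harmonic form the step has a barrier that comes to 22.4 kcal/mol in free energy (harmonic, 1 atm) above the separated molecules at ωB97M-V/def2-TZVP//B3LYP-D3(BJ)/def2-SVP in the gas phase. The treatment of the low modes is a further choice, and with it the step has a barrier that comes to 22.9 kcal/mol in free energy (low modes after Grimme, 1 atm) above the separated molecules at ωB97M-V/def2-TZVP//B3LYP-D3(BJ)/def2-SVP in the gas phase. The standard state is the remaining choice. In the harmonic treatment the change of standard state leads to a barrier that comes to 20.5 kcal/mol in free energy (harmonic, 1 M) above the separated molecules at ωB97M-V/def2-TZVP//B3LYP-D3(BJ)/def2-SVP in the gas phase. With the low modes treated as before, it leads to a barrier that comes to 21.0 kcal/mol in free energy (low modes after Grimme, 1 M) above the separated molecules at ωB97M-V/def2-TZVP//B3LYP-D3(BJ)/def2-SVP in the gas phase.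

Every number so far starts from the separated molecules. The reactant end of the path, however, is a minimum of its own, the complex of the two partners, and it offers a second zero. From that complex the step has a barrier that comes to 19.5 kcal/mol in electronic energy above the complex of the two partners at ωB97M-V/def2-TZVP//B3LYP-D3(BJ)/def2-SVP in the gas phase. In free energy the same zero gives a barrier that comes to 20.0 kcal/mol in free energy (harmonic, 1 atm) above the complex of the two partners at ωB97M-V/def2-TZVP//B3LYP-D3(BJ)/def2-SVP in the gas phase. How far apart do the two zeros lie? Counted from the complex of the two partners the barrier in electronic energy at B3LYP-D3(BJ)/def2-SVP in the gas phase is 7.5 kcal/mol higher than counted from the separated molecules. One caution: in a basis of this size each partner borrows the other's basis functions once the two are close, which lowers the complex and the transition state by a few kcal/mol against the separated molecules (basis-set superposition). The path ends in the vinyl sulfoxide. The step has a reaction energy that comes to -17.6 kcal/mol in electronic energy between the minima at the two ends of the path at B3LYP-D3(BJ)/def2-SVP in the gas phase. The path shows a reaction energy that comes to -24.0 kcal/mol in electronic energy between the minima at the two ends of the path at ωB97M-V/def2-TZVP//B3LYP-D3(BJ)/def2-SVP in the gas phase.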